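`C=C[C:3](C(=O)OC)=[N+:6]=[N-:8].N#CC[C:4]#[CH:9]>>C=C[C@@:3]1(C(=O)OC)[N:6]=[N:8][CH:9]=[C:4]1CC#N`

`C=C[C:3](C(=O)OC)=[N+:6]=[N-:8].FC(F)[C:4]#[CH:9]>>C=C[C@:3]1(C(=O)OC)[N:6]=[N:8][CH:9]=[C:4]1C(F)F`

The two reactions drawn here belong to one class: read from left to right, each is a 1,3-dipolar cycloaddition of a diazo compound to an alkyne.

The cyanomethyl member and the difluoromethyl member share one diazo compound, `C=C[C:3](=[N+:6]=[N-:8])C(=O)OC`. Its C3 carries a vinyl group and a methyl ester group and is doubly bonded to N6, which is doubly bonded to the terminal N8; N6 bears the formal positive charge and N8 the formal negative charge. The partner in each reaction is a terminal alkyne, with a hydrogen on C9 and the varied group on C4. In both members the new bonds are C3-C4 and N8-C9, so two bonds form and a ring closes; no bond breaks. C3-N6 drops to a single bond, and the triple bond C4-C9 becomes a double bond. The one group that is changed stands on C4: in the cyanomethyl member it is a methylene carbon carrying a cyano group, and in the difluoromethyl member a carbon carrying two fluorine atoms and one hydrogen. C4 gains a bond in the reaction, so the changed group sits directly on a reacting atom. Each product is a five-membered ring of C3, N6, N8, C9 and C4, with a double bond N6-N8. C3 is then a ring carbon that keeps the vinyl and ester groups.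

A barrier means, for both members, the height above the separated molecules; every barrier below is computed at B3LYP-D3(BJ)/def2-SVP in the gas phase; two barriers that lie 1.0 kcal/mol or less apart count as too close to call; no structure is optimised anew for the other kind of energy: geometries and harmonic frequencies are those of B3LYP-D3(BJ)/def2-SVP; for the free energies every molecule counts as an ideal gas at 1 atm and 298.15 K; from two separated molecules a barrier in free energy also counts the free motion that is lost when the two move as one at the saddle point, which the electronic energy leaves out.

The cyanomethyl member's barrier stands at 13.8 kcal/mol and the difluoromethyl member's at 12.4 kcal/mol in electronic energy; between the two lies a gap of 1.4 kcal/mol, the difluoromethyl member being the lower.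

In free energy one finds a barrier of 27.7 kcal/mol for the cyanomethyl member and of 26.0 kcal/mol for the difluoromethyl member; the difluoromethyl member's is the lower by 1.7 kcal/mol.

The change from electronic energy to free energy moves the cyanomethyl member's barrier by +13.9 kcal/mol and the difluoromethyl member's by +13.6 kcal/mol; taken as the difluoromethyl member's barrier less the cyanomethyl member's, the gap is -1.4 kcal/mol in electronic energy and -1.7 kcal/mol in free energy, a move of 0.3 kcal/mol.

Across 407 counted pairs of 380 reactions in this class, barriers move by 12.9 kcal/mol in the median, gaps by 0.6 kcal/mol, each taken without its sign; in eight of ten pairs the gap moves by 1.1 kcal/mol at most; counted over the 282 pairs whose gap is called in electronic energy: the same order in free energy in 237, the other order in 1, too close to call in 44; the count takes in this pair too.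

Where a further pair of the class comes in, the gap in electronic energy carries over to free energy as it is, within 1.1 kcal/mol in eight cases of ten; a barrier by itself moves by 12.9 kcal/mol in the median, at least twice as far as a gap (0.6 kcal/mol); the 1.1 kcal/mol comes from the spread of the gaps' moves and says nothing of the error of the harmonic treatment.

The gap of this pair moves by 0.3 kcal/mol, which lies within the 1.1 kcal/mol that covers eight cases of ten; and the order stands: the lower barrier is the difluoromethyl member's in electronic energy and in free energy.

How often such an estimate holds was counted on some computed cases of the class; for further cases it may hold less often.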